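`O=[C:2]([N:6]=[N+:5]=[N-:3])[C:8]1(C2CCC2)CCC1`

The carbonyl carbon C2 stands next to C8, a carbon of a cyclobutane ring that also bears a cyclobutyl group, and C2 carries the azide chain through N6, as the reaction shows: `O=[C:2]([N:6]=[N+:5]=[N-:3])[C:8]1(C2CCC2)CCC1>>[N:3]#[N:5].O=[C:2]=[N:6][C:8]1(C2CCC2)CCC1`. The step drawn here, read from left to right, is a Curtius rearrangement.

The left side holds one molecule, the acyl azide `[N-:3]=[N+:5]=[N:6][C:2](=O)[C:8]1(C2CCC2)CCC1`. C8 is a quaternary carbon with no hydrogen on it. Along the azide chain, N6 is the nitrogen bonded to C2, N5 is the central nitrogen with the formal positive charge, and N3 is the terminal nitrogen with the formal negative charge. The right side holds two molecules. One is dinitrogen, `[N:3]#[N:5]`, made up of N3 and N5. The other is the isocyanate `O=[C:2]=[N:6][C:8]1(C2CCC2)CCC1`, in which C2 has a double bond to oxygen and a double bond to N6. One bond forms and two break. C8-N6 forms, joining the ring carbon to the nitrogen. C8-C2 breaks, which detaches the ring carbon from the carbonyl carbon. N6-N5 breaks, which releases the dinitrogen. C2-N6 rises to a double bond, and N5-N3 rises to a triple bond. Neither product carries a formal charge.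

Both reaction energies are differences between the separate, relaxed molecules of the two sides, product side less reactant side; the class is one in which one molecule becomes two; the level is B3LYP-D3(BJ)/def2-SVP in the gas phase, for geometries and harmonic frequencies too; free energies are for ideal gases at 298.15 K, each species at 1 atm. This step's reaction energy: -46.2 kcal/mol in electronic energy, -58.8 kcal/mol in free energy; the correction is -12.6 kcal/mol. By itself the entropy term is -11.0 kcal/mol: each of the two products has translation and rotation of its own, where the one reactant had a single share; zero-point energy and thermal enthalpy make up the other -1.6 kcal/mol of the correction. Class aside, over 8,144 computed steps in which one molecule becomes two, none larger than 24 non-hydrogen atoms, the median of the corrections is -15.1 kcal/mol and four in five fall between -17.1 kcal/mol and -13.3 kcal/mol; a step of an unknown class can go by this: take 15.1 kcal/mol off its electronic reaction energy, give or take 2.0 kcal/mol. The margin is too narrow for some kinds of splitting, though, which take off about 18 kcal/mol. Counting this class alone, 224 steps give a median correction of -12.7 kcal/mol, four in five between -13.3 kcal/mol and -12.0 kcal/mol; this step's own correction lies inside that range. For a further step of the class: take 12.7 kcal/mol off its electronic reaction energy to obtain the one in free energy; margin 0.7 kcal/mol, that range's farthest reach from its median; the margins told here describe the correction's spread, not the reaction energy's accuracy. The coarser rule, worked on this step, gives -61.3 kcal/mol where the calculation has -58.8 kcal/mol: 2.5 kcal/mol apart, outside the coarser rule's margin of 2.0 kcal/mol. With the class's median instead, -46.2 kcal/mol less 12.7 kcal/mol makes -58.9 kcal/mol, 0.1 kcal/mol away from the computed -58.8 kcal/mol, inside the class's margin of 0.7 kcal/mol; on this step the class's rule is the closer of the two. With the geometries unchanged, a better level, ωB97M-V/def2-TZVP, gives this step an electronic reaction energy of -55.2 kcal/mol.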